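How high is the barrier for each of four azides closing a ring with one and the same alkene, and what else changes from member to member along with it?

The reaction that all members share is drawn here for the 3-chlorophenyl member: `Clc1cccc([N:6]=[N+:7]=[N-:9])c1.N#C[C:4](C#N)=[CH2:2]>>N#C[C:4]1(C#N)[N:9]=[N:7][N:6](c2cccc(Cl)c2)[CH2:2]1`. Two bonds form, N6-C2 and N9-C4, and the drawing shows no bond that breaks. N6 is the nitrogen of the azide chain that bears the group, N9 is the terminal nitrogen, and N7 stands between them. C2 is the methylene end of the alkene, and C4 is the carbon that bears both cyano groups. The two ends of each partner are unlike as drawn: N6 carries a group and N9 carries none, C4 carries two cyano groups and C2 carries none. In the drawn product N6 is bonded to C2 and N9 to C4, so the three nitrogens and the two alkene carbons make up a ring of five atoms, and C2-C4 and N6-N7 each drop to a single bond.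

The alkene `C=C(C#N)C#N` is common to every member, and so are the atoms of the new ring. What differs is the group on N6, and N6 is itself one of the atoms that takes up a new bond. In `[N-:9]=[N+:7]=[N:6]c1cccc(Cl)c1` N6 stands on a benzene ring that carries chlorine at the meta position. In `N#CC[N:6]=[N+:7]=[N-:9]` N6 stands on a methylene carbon that carries a cyano group. In `[N-:9]=[N+:7]=[N:6]c1cccc(F)c1` N6 again stands on a benzene ring, now with fluorine at the meta position. In `CSc1ccc([N:6]=[N+:7]=[N-:9])cc1` the benzene ring carries a methylthio group at the para position. The members therefore fall into groups as drawn. Three of them have a ring carbon on N6, and one has a chain carbon. Among the three with a benzene ring, the 3-chlorophenyl and 3-fluorophenyl members differ by the halogen alone, on the same ring position, while the 4-(methylthio)phenyl member has sulfur on the ring, at another position.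

Three questions are open: how high is each barrier, does the reaction energy change with it, and how long are the two new bonds at the transition state?

For the energies, energies are given in electronic energy at ωB97M-V/def2-TZVP//B3LYP-D3(BJ)/def2-SVP in the gas phase and a barrier is counted from the separated molecules, unless something else is named. How high, then, is the climb in each member? For the four azides, in rising order of the barrier in electronic energy above the separated molecules at ωB97M-V/def2-TZVP//B3LYP-D3(BJ)/def2-SVP in the gas phase: the 4-(methylthio)phenyl member, 14.5 kcal/mol; the 3-fluorophenyl member, 15.9 kcal/mol, and the 3-chlorophenyl member, 16.0 kcal/mol, and the cyanomethyl member, 16.1 kcal/mol, about the same. The calculation finds a range of 1.6 kcal/mol between the lowest and the highest value of the barrier in electronic energy above the separated molecules at ωB97M-V/def2-TZVP//B3LYP-D3(BJ)/def2-SVP in the gas phase in the series. Beside it stands a range of 1.4 kcal/mol between the lowest and the highest value of the barrier in electronic energy above the separated molecules at B3LYP-D3(BJ)/def2-SVP in the gas phase in the series.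

Does the reaction energy change from member to member along with the barrier? In rising order of the reaction energy in electronic energy between the separate, relaxed molecules of the two sides at ωB97M-V/def2-TZVP//B3LYP-D3(BJ)/def2-SVP in the gas phase: the cyanomethyl member, -22.1 kcal/mol; the 4-(methylthio)phenyl member, -20.7 kcal/mol, and the 3-fluorophenyl member, -20.4 kcal/mol, and the 3-chlorophenyl member, -20.3 kcal/mol, about the same.

Now the transition state itself. In the cyanomethyl member the reacting atoms form a ring of five atoms there. How long are the two new bonds at that point in each member? N6-C2 at the transition state of the 3-chlorophenyl member, 1.92 Å, is shorter than N9-C4, 2.38 Å. N6-C2 at the transition state of the cyanomethyl member, 1.95 Å, is shorter than N9-C4, 2.40 Å. N9-C4 at the transition state of the 3-fluorophenyl member, 2.38 Å, is longer than N6-C2, 1.92 Å, and N6-C2 at the transition state of the 4-(methylthio)phenyl member, 1.92 Å, is shorter than N9-C4, 2.38 Å.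

The next quantity is the bond order, and the bond orders are of Wiberg's kind, in the IAO basis, at B3LYP-D3(BJ)/def2-SVP. How far has each new bond come in each member? N6-C2 has made 48% of its change in bond order at the transition state of the 3-chlorophenyl member, and N9-C4 has made 26% of its change in bond order. N6-C2 has made 47% of its change in bond order at the transition state of the cyanomethyl member, and N9-C4 has made 26% of its change in bond order. N6-C2 has made 48% of its change in bond order at the transition state of the 3-fluorophenyl member, and N9-C4 has made 26% of its change in bond order. N6-C2 has made 48% of its change in bond order at the transition state of the 4-(methylthio)phenyl member, and N9-C4 has made 26% of its change in bond order. At the transition state of the 4-(methylthio)phenyl member, N9-C4 is less advanced than N6-C2.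

Where, finally, does the saddle point stand on the path from the separated molecules to the ring? The transition state is early in all four members.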